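How high is the barrier of this rearrangement, and what margin belongs to a further step of its class?

Start with the ring of reacting atoms, six of them in a chair at the saddle point, and with the reaction that builds it: `CN(C)[C:8]([O:5][CH2:2][C:3](c1ccccn1)=[CH2:9])=[S:7]>>CN(C)[C:8](=[O:5])[S:7][CH2:9][C:3](c1ccccn1)=[CH2:2]`. The step drawn here, read from left to right, is a concerted [3,3] rearrangement of an O-allylic thiono compound to the S-allylic thiolo compound.

Take the reactant atom by atom. C8 is a thiocarbonyl carbon: it carries a double bond to S7, a single bond to O5 and a dimethylamino group, whose nitrogen is attached directly to C8. S7 has C8 as its one neighbour. O5 links C8 to the methylene carbon C2. C2 is bonded to C3, and C3 carries a pyridine ring, attached through the ring carbon next to the ring nitrogen, and a double bond to the methylene end C9. C2 and C9 each bear two hydrogens, and C3 bears none. Read along the chain, the reacting atoms run S7, C8, O5, C2, C3, C9, with S7 and C9 as the two ends, unbonded in the reactant.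

The bond that forms is S7-C9, between the sulfur and the methylene end. The bond that breaks is O5-C2. In the drawing, C8-O5 rises to a double bond and S7-C8 drops to a single bond. Along the carbon chain, C2-C3 rises to a double bond and C3-C9 drops to a single bond.

New in the product is a carbonyl group at C8, with S7 bridging C8 and the methylene carbon C9, and C2 as the terminal methylene end on C3.

Measured from the reactant at its lowest located minimum, the two barriers share one level, B3LYP-D3(BJ)/def2-SVP, which also gave geometries and harmonic frequencies; the gas counts as ideal, 1 atm, 298.15 K; in this class one molecule passes through the saddle point. To reach a free energy of activation the electronic barrier is corrected for zero-point energy, for thermal enthalpy and, through minus the temperature times its change, for entropy. This step's barrier: 27.4 kcal/mol in electronic energy, 26.7 kcal/mol in free energy; the correction is -0.7 kcal/mol. 236 steps counted for the class: a median correction of -0.9 kcal/mol, four in five between -1.6 kcal/mol and -0.1 kcal/mol; this step's correction lies inside that range. The rule to carry over: electronic barrier less 0.9 kcal/mol gives the barrier in free energy, within 0.8 kcal/mol for at least four in five counted steps. Applied here the rule yields 26.5 kcal/mol, the calculation 26.7 kcal/mol; that leaves 0.2 kcal/mol, which is inside the margin.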